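`[CH:4]#[N+:2][CH2-:6].C[N:7]=[CH2:9]>>C[N:7]1[CH2:6][N:2]=[CH:4][CH2:9]1`

`c1ccc([C:4]#[N+:2][CH2-:6])cc1.C[N:7]=[CH2:9]>>C[N:7]1[CH2:6][N:2]=[C:4](c2ccccc2)[CH2:9]1`

The pair shown is made of two reactions of a single class: from left to right as drawn, a 1,3-dipolar cycloaddition of a nitrile ylide to an imine each time.

The one change from the hydrogen member to the phenyl member is the group on C4: a hydrogen atom in the hydrogen member, a phenyl ring in the phenyl member. The left-hand side of each reaction holds two molecules. One is the nitrile ylide, an open chain with N2 between C4 and the methylene end C6; C4 is triple-bonded to N2, N2 carries a positive formal charge and C6 a negative one. The other is the imine, in which N7 bears a methyl group and is double-bonded to the methylene carbon C9. The right-hand side holds one molecule, a five-membered ring that runs N7, C6, N2, C4, C9 and back to N7, with no formal charges. Two bonds are new there: C4-C9 and C6-N7. C9-N7 drops to a single bond. The triple bond of the ylide is gone, and a carbon-nitrogen double bond joins the same two atoms in the ring. The changed group stands directly on C4 on both sides, on an atom that takes part in a new bond: in the ring it is the substituent on the doubly bonded carbon between N2 and C9.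

The reaction energies compared come from the single level B3LYP-D3(BJ)/def2-SVP, for the gas phase; neither kind of energy has structures of its own: structures and harmonic frequencies are those of B3LYP-D3(BJ)/def2-SVP; right-hand side less left-hand side, taken between the separate, relaxed molecules of the two sides: that is either member's reaction energy; lower means more negative or less positive, and a lower member is named only where the two differ by more than 1.0 kcal/mol; the conditions behind a free energy are an ideal gas at 1 atm for each molecule, and 298.15 K; where two molecules become one, the free motion of two is traded for vibration in one, and the entropy so lost puts the reaction energy in free energy above the electronic one.

Taken in electronic energy, the reaction energy is -62.7 kcal/mol in the hydrogen member's case and -64.8 kcal/mol in the phenyl member's; the phenyl member's reaction energy is the lower of the two, by 2.1 kcal/mol.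

In free energy, -44.1 kcal/mol is computed as the reaction energy of the hydrogen member, -45.5 kcal/mol as that of the phenyl member; the difference comes to 1.4 kcal/mol, and the lower value belongs to the phenyl member.

On paper, the phenyl member's reaction forwards and the hydrogen member's backwards add up to an exchange, whose energy is the phenyl member's reaction energy less the hydrogen member's.

On going from electronic energy to free energy the reaction energy of the hydrogen member shifts by +18.6 kcal/mol, the one of the phenyl member by +19.3 kcal/mol; that takes the difference from -2.1 kcal/mol to -1.4 kcal/mol: a change of 0.7 kcal/mol.

From 41 reactions of this class 41 pairs were formed and counted: this change of the kind of energy shifts a reaction energy by 19.2 kcal/mol and the difference within a pair by 0.3 kcal/mol, median sizes; in eight pairs out of ten the difference changes by at most 0.5 kcal/mol; a lower member is named in electronic energy in 35 pairs; in free energy that member stays lower in 32, gives way in none, and the call is too close in 3; this pair was itself counted.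

In the case of one more pair from this class, the difference in free energy can be put equal to the one in electronic energy, a rule that is off by 0.5 kcal/mol or less eight times out of ten; the ranking is kept in 32 of 35 ranked pairs; one reaction energy alone shifts by 19.2 kcal/mol in the median, at least double the 0.3 kcal/mol of a difference; the counts compare one setting with the other and give no verdict on the harmonic treatment.

This pair: a change of 0.7 kcal/mol in the difference, outside the 0.5 kcal/mol that covers eight pairs in ten; the phenyl member stays the lower member, in electronic energy and in free energy.

How often such an estimate holds was counted on some computed cases of the class; for further cases it may hold less often.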